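Question: in the step `C[C:7](=O)[O:5]/[CH:2]=[N:1]/C1OCCO1>>C[C:7](=O)[N:1](C1OCCO1)[CH:2]=[O:5]`, what is each molecule, and which bonds between which labelled atoms are new or gone? The step drawn here, read from left to right, is a Mumm rearrangement.

The reacting atoms carry an acetyl group, a single hydrogen and a dioxolane substituent. C7 is the carbonyl carbon of the acetyl group, C2 bears the hydrogen, and N1 bears the dioxolane through the ring carbon lying between the two ring oxygens. The dioxolane is a saturated five-membered ring holding two oxygen atoms.

The reactant is an imine with an acetoxy group on its carbon: C2 and N1 share a double bond, and O5 joins C2 to C7, giving the connected sequence C7, O5, C2, N1. In this molecule N1 has two bonded neighbours, and O5 is the bridging oxygen of an ester. The product is an imide, an isomer of the reactant: N1 carries the acetyl group through C7 and a formyl group through C2, and O5 is the formyl oxygen. Both molecules are neutral and carry no formal charges.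

The new bond on the product side is N1-C7, and the bond that is gone is O5-C7. In the same step, C2-O5 rises to a double bond and C2-N1 drops to a single bond.

Throughout this class one molecule becomes another; the two reaction energies told here are taken between the reactant and the product, each at its lowest located minimum, as the product side's energy less the reactant side's; the level is B3LYP-D3(BJ)/def2-SVP in the gas phase, for geometries and harmonic frequencies too. In electronic energy the reaction energy is -15.4 kcal/mol, with zero-point energy -14.8 kcal/mol: this step's correction comes to +0.6 kcal/mol. Zero-point energy is what vibrations hold even at absolute zero; as many molecules leave as entered, and what changes is how stiff the vibrations are. For the 14,077 computed steps of whatever class in which one molecule becomes another, the largest with 26 non-hydrogen atoms, the corrections have their median at 0.0 kcal/mol; -0.9 kcal/mol to +1.8 kcal/mol holds four in five; without a class to go by, the estimate is the electronic reaction energy itself, give or take 1.8 kcal/mol. Counting this class alone, 147 steps give a median correction of +0.9 kcal/mol, four in five between +0.4 kcal/mol and +1.1 kcal/mol; this step lies inside that range. Knowing the class sharpens the estimate: add 0.9 kcal/mol to the electronic reaction energy of a further step to reach the one with zero-point energy, margin 0.5 kcal/mol, as far as that range reaches from the median; both margins are on the correction between the two kinds of energy, neither on the level's own error. Worked on this step, the rule by the count of molecules keeps -15.4 kcal/mol; computed: -14.8 kcal/mol; 0.6 kcal/mol apart, inside the count's margin of 1.8 kcal/mol. By the class's median, -15.4 kcal/mol plus 0.9 kcal/mol, the estimate for this step is -14.5 kcal/mol: a gap of 0.3 kcal/mol to the computed -14.8 kcal/mol, inside the class's margin of 0.5 kcal/mol; the nearer estimate is the class's.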